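In `C[Si](C)(C)C[C:9]1=[CH:6][C:3](=O)[C@H:2]1Cl>>C[Si](C)(C)C/[C:9]([CH:6]=[C:3]=O)=[CH:2]/Cl`, which bonds are made and which are broken, and between which atoms?

One bond has to break, C3-C2, and nothing new joins two atoms that were apart. C3-C6 rises to a double bond, C9-C2 rises to a double bond, and C6-C9 drops to a single bond. As drawn, from left to right, this step is an electrocyclic ring opening of a cyclobutenone to a vinylketene.

Let us go through the left side patiently. The reactant holds a four-membered ring. Its atoms are C2, C3, C6 and C9. C3 is the carbonyl carbon of the ring, and C6 carries one hydrogen. C2, a stereocentre as drawn, carries chlorine and one hydrogen. C9 carries a trimethylsilylmethyl group, attached through its methylene carbon.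

Now the right side, where no ring remains. The product is an open chain. At one end stands the ketene unit, with oxygen on C3 and C6 next to it. At the other end stands C2, with its chlorine and its hydrogen, and it is a stereocentre no longer. The double bond at C2 is drawn with the chlorine opposite the trimethylsilylmethyl group on C9.

Each reaction energy is taken between the reactant and the product, each at its lowest located minimum; the energies are electronic, in the gas phase; the two levels differ in how the energy is computed, not in the structures: the geometries are those of B3LYP-D3(BJ)/def2-SVP. At M06-2X/def2-TZVP this step's reaction energy is -0.8 kcal/mol; at ωB97M-V/def2-TZVP it is 1.6 kcal/mol: a shift of +2.4 kcal/mol; so the reaction energy changes sign with the level. In this class, with 919 steps counted, shifts run from +2.0 kcal/mol to +3.1 kcal/mol in eight cases of ten, with a median of +2.5 kcal/mol; among those counted, this step lies inside that span. Given a further step of the class, the class's rule gives that step's reaction energy at ωB97M-V/def2-TZVP as the one at M06-2X/def2-TZVP plus 2.5 kcal/mol, with a margin of 0.6 kcal/mol (how far that span reaches from its median); it is the shift's spread that the margin measures: how near either level comes to the true value is another matter. For this step the rule yields -0.8 kcal/mol plus 2.5 kcal/mol, that is 1.7 kcal/mol, against 1.6 kcal/mol at ωB97M-V/def2-TZVP, 0.1 kcal/mol away, inside the margin.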